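Question: how high is the barrier when `N#CC[N:4]=[N+:3]=[N-:5]` adds to `[CH2:2]=[CH:9]OC(C)=O` to give `CC(=O)O[C@H]1CN(CC#N)N=N1`, and what does the transition state look like?

The forecaster could see the drawn structures, the list of bonds that change, and the method and medium asked for. It could see no energy, no length and no bond order from the calculation. The drawings themselves say this much. Partner A is `N#CC[N:4]=[N+:3]=[N-:5]`, which bears N3, N4 and N5, and partner B is `[CH2:2]=[CH:9]OC(C)=O`, which bears C2 and C9. N4 carries the cyanomethyl group, N3 is the middle nitrogen and N5 the free end. C9 carries the acetoxy group, and C2 is the methylene end of the alkene. N4-C2 forms and N5-C9 forms, so a ring closes that holds three nitrogens and two carbons. In the product C2-C9 is drawn as a single bond and the only double bond of the ring lies between N3 and N5.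

From these structures the forecaster reasoned that the cyanomethyl group would pull electron density out of the azide. It thought that the oxygen on C9 would push density into the alkene. The forecaster inferred that the empty orbital of the azide should weigh on N4 (a mistake, since in an azide it weighs more on the free end, N5) and that the filled orbital of the alkene should weigh on C2. One pairing was expected to outweigh the other, so on the forecaster's premises N4-C2 should be the tighter contact at the saddle point and N5-C9 should trail it by a clear margin. For the barrier, the forecaster argued that bending the linear azide would cost energy. It thought that the matched substituents would give some of this back, and it assumed that a range-separated hybrid functional would place the value somewhat high. Long forming bonds beside an already bent azide should, in the forecaster's view, mean a central transition state.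

Now the calculation, geometry first. The reacting atoms form a ring of five at the saddle point, and the optimised structure has N4-C2 at 2.11 Å at the transition state. The forecast of 2.05 Å for N4-C2 is 0.06 Å shorter than the calculated value and counts as a hit. The other new contact appears as N5-C9 at 2.16 Å. For this second distance, the forecast of 2.35 Å for N5-C9 is 0.19 Å longer than the calculated value. The motion across the saddle point belongs to a single imaginary frequency of 432i cm-1, and of the stretching of the two forming bonds in the imaginary mode, N5-C9 makes up 55%.

The energy comes next, and a convention is needed for it: energies are given in electronic energy at ωB97X-D/def2-TZVP//B3LYP-D3(BJ)/def2-SVP in the gas phase, unless something else is named, and a barrier is counted from the separated molecules. A decomposition of the climb is available on the geometry's own method: the 22.0 kcal/mol of electronic energy to distort partner A, the 11.0 kcal/mol of electronic energy to distort partner B and the electronic interaction energy of -19.6 kcal/mol between them add up to the barrier of 13.4 kcal/mol in electronic energy above the separated molecules at B3LYP-D3(BJ)/def2-SVP in the gas phase. Between the two costs, the electronic distortion energy of partner A at B3LYP-D3(BJ)/def2-SVP in the gas phase, 22.0 kcal/mol, is larger than that of partner B, 11.0 kcal/mol. On the orbital side, the gap from the HOMO of partner A to the LUMO of partner B at B3LYP-D3(BJ)/def2-SVP, 7.4 eV, is larger than the gap from the HOMO of partner B to the LUMO of partner A at B3LYP-D3(BJ)/def2-SVP, 5.4 eV. With the functional that the question names, the calculation arrives at a barrier in electronic energy above the separated molecules at ωB97X-D/def2-TZVP//B3LYP-D3(BJ)/def2-SVP in the gas phase that comes to 22.6 kcal/mol. As to that height, the blind forecast of 19.0 kcal/mol for the barrier in electronic energy above the separated molecules at ωB97X-D/def2-TZVP//B3LYP-D3(BJ)/def2-SVP in the gas phase lies 3.6 kcal/mol under the calculated value. Beyond the saddle point lies the ring, with a reaction energy of -30.2 kcal/mol in electronic energy between the separate, relaxed molecules of the two sides at ωB97X-D/def2-TZVP//B3LYP-D3(BJ)/def2-SVP in the gas phase.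

What remains is how charge and bonding stand at the top of the path. For this, charges are IAO charges and bond orders are Wiberg bond orders in the IAO basis, at B3LYP-D3(BJ)/def2-SVP. The shift of charge between the molecules is given as well: partner B has given up 0.04 e of charge at the transition state. By the count of bond orders the bond order of N4-C2 at the transition state, 0.36, and that of N5-C9, 0.34, are about the same. Among the bonds that were already there, the alkene bond shows a bond order of 1.52 for C2-C9 at the transition state. Over both new bonds, the two forming bonds have made 36% of their change in bond order on average. On the position along the path, the blind forecast that the transition state would be central does not hold: this is an early transition state.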